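`N#[C:1][N:6](N)N[CH:7]=[O:4]`

Look at the reactant before anything else: `N#[C:1][N:6](N)[NH:9][CH:7]=O`. What sits on the reacting atoms? N6 carries three things: the cyano carbon C1, an amino group, and N9. N9 bears a hydrogen and the formyl carbon C7, and C7 is double-bonded to the oxygen that the second channel labels O4.

From this one chain the data set holds two channels. Channel 1 reads `N#[C:1][N:6](N)[NH:9][CH:7]=O>>N#[C:1][CH:7]=O.[H]/[N:9]=[N:6]\N`. Here N6-C1 breaks, N9-C7 breaks, and C7-C1 forms, so the cyano group and the formyl group leave as one molecule. What remains is a chain of three nitrogens in which N6-N9 rises to a double bond. The reacting atoms C1, N6, N9 and C7 form a ring of four.

Channel 2 reads `N#[C:1][N:6](N)N[CH:7]=[O:4]>>N#[C:1][O:4][CH:7]1N[N:6]1N`. Again N6-C1 breaks. This time C1-O4 forms and N6-C7 forms, which gives a three-membered ring, while C7-O4 drops to a single bond. The product is one molecule. The reacting atoms C1, N6, C7 and O4 again form a ring of four.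

What would you say from the drawings alone? The forecaster reasoned that both channels give up the same bond to the cyano carbon, so that the difference should lie in where that carbon goes. It reasoned that channel 1 should give two unstrained closed-shell molecules, so that its transition state would not fight a large thermodynamic push. The forecaster pictured the amino group as feeding electron density into the new nitrogen-nitrogen double bond. It thought the formyl group would make its carbon electrophilic enough to accept the cyano carbon. For channel 2 the forecaster argued that a small strained ring would have to be built while the cyano group shifts onto oxygen. It also expected repulsion between the lone pairs of adjacent nitrogens. The forecaster expected that channel 1 would have the lower barrier.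

Now to the two saddle points. A word on terms: by bond order is meant the Wiberg bond order in the IAO basis, by charge the IAO charge, at B3LYP-D3(BJ)/def2-SVP on the data set's geometries. How far has each bond of channel 1 come? N6-C1 has made 75% of its change in bond order at the transition state of channel 1, C7-C1 has made 38% of its change in bond order, and N9-C7 has made 31% of its change in bond order. The charges there are -0.11 e on C1 and 0.29 e on C7. On the bond that breaks at the cyano carbon and the one that replaces it: at the transition state of channel 1, N6-C1 is further along than C7-C1.

And channel 2? N6-C7 has made 87% of its change in bond order at the transition state of channel 2, C1-O4 has made 53% of its change in bond order, and N6-C1 has made 40% of its change in bond order. The calculation puts 0.21 e on C1 and -0.43 e on O4. On the ring closure and the cyano bond to N6: at the transition state of channel 2, N6-C7 is further along than N6-C1. On where the two saddle points lie: the transition state is central in both channels.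

Next come the energies, and you need the convention: energies are given in electronic energy at B3LYP-D3/TZVP in the gas phase, unless something else is named, and a barrier is counted from the reactant as the data set optimised it on its own. The energies are the RGD1 data set's own, at B3LYP-D3/TZVP; the set assigned each saddle point to its reaction with a trained classifier and reports no path followed from any of them at a DFT level; bond orders and charges are ours, at B3LYP-D3(BJ)/def2-SVP on the data set's geometries.

Which barrier does the calculation put below the other? On that question, the blind forecast that channel 1 would have the lower barrier holds: the barrier in electronic energy at B3LYP-D3/TZVP in the gas phase (above the reactant as the data set optimised it on its own) on channel 1, 69.3 kcal/mol, is lower than that on channel 2, 88.7 kcal/mol. For the gap the calculation gives this much: the barrier in electronic energy at B3LYP-D3/TZVP in the gas phase (above the reactant as the data set optimised it on its own) of channel 2 lies 19.4 kcal/mol above that of channel 1. On its size, the blind forecast of 10.0 kcal/mol for the gap by which channel 1 would lie below the other, both barriers taken in electronic energy at B3LYP-D3/TZVP in the gas phase (above the reactant as the data set optimised it on its own), came out 9.4 kcal/mol too small. What about the product sides? The calculation finds that the reaction energy in electronic energy at B3LYP-D3/TZVP in the gas phase (between the molecules of the two sides, each as the data set optimised it on its own) on channel 2, 42.5 kcal/mol, is higher than that on channel 1, 21.0 kcal/mol. The verdict of the calculation is that channel 1 is favoured over channel 2, of the channels that the data set holds from this reactant.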